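`COc1cccc(-c2cccc[c:8]2[N+:3]#[C-:5])c1>>COc1cccc(-c2cccc[c:8]2[C:5]#[N:3])c1`

`c1ccc(-c2cccc[c:8]2[N+:3]#[C-:5])cc1>>c1ccc(-c2cccc[c:8]2[C:5]#[N:3])cc1`

Each of the two reactions drawn here, read from left to right, is a rearrangement of an isocyanide to a nitrile.

The single change between the two structures is one methoxy group, present in the 3-methoxyphenyl member and replaced by a hydrogen atom in the phenyl member. Each starting molecule is a biphenyl: two benzene rings joined by one carbon-carbon bond. On one of those rings the isocyano group stands on C8, the ring carbon right beside the ring-to-ring bond. Its nitrogen, N3, is bonded to C8 and carries the formal plus charge; its terminal carbon, C5, carries the formal minus charge and is tied to N3 by a triple bond. In both reactions C8-C5 forms and C8-N3 breaks, so the two-atom unit turns end for end on C8. A carbon-nitrogen triple bond stands on both sides of the arrow, and the product has no formal charges. The methoxy group belongs to the other ring, the one that takes part in neither bond change. Its oxygen sits on the ring carbon meta to the ring-to-ring bond, so the group stands on no atom that gains or loses a bond and on no neighbour of one; it is further off, across the ring-to-ring bond. Both products are biphenyl nitriles, with C5 bonded to the ring at C8 and N3 at the free end of the cyano group.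

All barriers here are electronic energies in the gas phase; two barriers that lie 1.0 kcal/mol or less apart count as too close to call; either member's barrier starts from the reactant at its lowest located minimum; one set of geometries, from B3LYP-D3(BJ)/def2-SVP, serves both levels. The 3-methoxyphenyl member's barrier stands at 43.5 kcal/mol and the phenyl member's at 42.2 kcal/mol at B3LYP-D3(BJ)/def2-SVP; between the two lies a gap of 1.3 kcal/mol, the phenyl member being the lower. At B3LYP-D3(BJ)/def2-TZVP one finds a barrier of 40.6 kcal/mol for the 3-methoxyphenyl member and of 39.7 kcal/mol for the phenyl member; with 0.9 kcal/mol between the two, the barriers are too close to call. With the change of level the 3-methoxyphenyl member's barrier moves by -2.9 kcal/mol and the phenyl member's by -2.5 kcal/mol; the gap, the phenyl member's barrier less the 3-methoxyphenyl member's, goes from -1.3 kcal/mol to -0.9 kcal/mol: a move of 0.4 kcal/mol. Taking the counted pairs of the class together, 134 pairs of 132 reactions, a single barrier moves by a median of 2.8 kcal/mol, the gap of a pair by a median of 0.1 kcal/mol, signs left aside; eight of ten gaps stay within 0.2 kcal/mol; counted over the 17 pairs whose gap is called at B3LYP-D3(BJ)/def2-SVP: the same order at B3LYP-D3(BJ)/def2-TZVP in 12, the other order in none, too close to call in 5; the count takes in this pair too. Turning to a further pair of the class, the gap at B3LYP-D3(BJ)/def2-TZVP is estimated as the gap at B3LYP-D3(BJ)/def2-SVP, plus or minus 0.2 kcal/mol in eight cases of ten; a barrier by itself moves by 2.8 kcal/mol in the median, at least twice as far as a gap (0.1 kcal/mol); how true either level is lies outside these numbers. With 0.4 kcal/mol, the move of this pair's gap lies beyond the allowance of 0.2 kcal/mol; the pair's order, called at B3LYP-D3(BJ)/def2-SVP, comes too close to call at B3LYP-D3(BJ)/def2-TZVP.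

How often such an estimate holds was counted on some computed cases of the class; for further cases it may hold less often.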